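Two bonds are at stake in `CC(=O)OC[N+:9]([BH3-:6])=[C:4](C)C>>CC(=O)OC[N:9]([BH2:6])[CH:4](C)C`: H6-C4 has to form and B6-H6 has to break. The step drawn here, read from left to right, is a hydride shift from boron to carbon in the Lewis adduct of a borane and an imine. The step starts from the Lewis adduct of the borane and the imine, and the B-N bond stays; the saddle point and the path are computed here for that adduct alone, in the gas phase.

Read the drawing with me. On the left, N9 carries a positive formal charge and B6 a negative one; N9 is double-bonded to C4, and C4 bears two methyl groups. B6 holds three hydrogens, H6 among them. A methylene group links N9 to an oxygen of the ester group, and nothing in that arm changes as drawn. On the right both formal charges are gone, B6 holds two hydrogens, and C4 carries the former H6 beside its two methyl groups. C4-N9 drops to a single bond. B6 and C4 are both neighbours of N9, so H6 passes between two atoms that N9 keeps bound.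

How high is the saddle point between these two minima? And when somebody quotes "the barrier", which energy, which level and which medium do they mean? Let us take these questions in turn.

What follows is electronic energy at ωB97M-V/def2-TZVP on geometries from B3LYP-D3(BJ)/def2-SVP in the gas phase, with each barrier counted from the reactant at its lowest located minimum, wherever nothing else is named. On that convention the saddle point stands at a barrier of 23.5 kcal/mol at ωB97M-V/def2-TZVP//B3LYP-D3(BJ)/def2-SVP in the gas phase, in electronic energy, above the reactant at its lowest located minimum.

What happens when you leave the bare electronic energy behind? With the zero-point energy included, you get a barrier of 22.3 kcal/mol at ωB97M-V/def2-TZVP//B3LYP-D3(BJ)/def2-SVP in the gas phase, in electronic energy with zero-point energy, above the reactant at its lowest located minimum. Enthalpy comes next, with a barrier of 22.0 kcal/mol at ωB97M-V/def2-TZVP//B3LYP-D3(BJ)/def2-SVP in the gas phase, in enthalpy, above the reactant at its lowest located minimum. Free energy in its harmonic form brings a barrier of 22.9 kcal/mol at ωB97M-V/def2-TZVP//B3LYP-D3(BJ)/def2-SVP in the gas phase, in free energy (harmonic, 1 atm), above the reactant at its lowest located minimum. Does the standard state touch that figure? Here the calculation has a barrier of 22.9 kcal/mol at ωB97M-V/def2-TZVP//B3LYP-D3(BJ)/def2-SVP in the gas phase, in free energy (harmonic, 1 M), above the reactant at its lowest located minimum.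

Now the soft vibrations. The treatment of low modes after Grimme places the entropy of each vibration between that of a harmonic oscillator and that of a free rotor, the softer the vibration the closer to the rotor, while zero-point energy and enthalpy stay harmonic. That treatment yields a barrier of 22.8 kcal/mol at ωB97M-V/def2-TZVP//B3LYP-D3(BJ)/def2-SVP in the gas phase, in free energy (low modes after Grimme, 1 atm), above the reactant at its lowest located minimum. Its counterpart at the other standard state is a barrier of 22.8 kcal/mol at ωB97M-V/def2-TZVP//B3LYP-D3(BJ)/def2-SVP in the gas phase, in free energy (low modes after Grimme, 1 M), above the reactant at its lowest located minimum.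

Now hold the structures fixed and change only the level of theory. One set of structures, the saddle point and the minima on both sides as optimised at B3LYP-D3(BJ)/def2-SVP, gives a barrier in electronic energy above the reactant at its lowest located minimum in the gas phase of 25.3 kcal/mol at B3LYP-D3(BJ)/def2-SVP, 25.1 kcal/mol at B3LYP/6-31G(d), 23.3 kcal/mol at M06-2X/6-311+G(d,p), 23.7 kcal/mol at ωB97X-D/6-311+G(d,p) and 23.5 kcal/mol at ωB97M-V/def2-TZVP. How does each stand beside the level that made the geometries? Set against B3LYP-D3(BJ)/def2-SVP, B3LYP/6-31G(d)//B3LYP-D3(BJ)/def2-SVP moves the barrier, counted from the reactant at its lowest located minimum, by 0.2 kcal/mol: the two values count as about the same; both barriers are in electronic energy in the gas phase. Next, set against B3LYP-D3(BJ)/def2-SVP, M06-2X/6-311+G(d,p)//B3LYP-D3(BJ)/def2-SVP lowers the barrier, counted from the reactant at its lowest located minimum, by 2.0 kcal/mol; both barriers are in electronic energy in the gas phase. Then, set against B3LYP-D3(BJ)/def2-SVP, ωB97X-D/6-311+G(d,p)//B3LYP-D3(BJ)/def2-SVP lowers the barrier, counted from the reactant at its lowest located minimum, by 1.6 kcal/mol; both barriers are in electronic energy in the gas phase.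

Last comes the medium. What happens to the climb when a continuum surrounds the adduct? The calculation tried two continuum models in each of two solvents. Going from the gas phase to a conductor-like polarizable continuum model of toluene at B3LYP-D3(BJ)/def2-SVP, in electronic energy, raises the barrier, counted from the reactant at its lowest located minimum, by 1.8 kcal/mol. Next, going from the gas phase to the SMD (solvation model based on density) continuum model of toluene at B3LYP-D3(BJ)/def2-SVP, in electronic energy, raises the barrier, counted from the reactant at its lowest located minimum, by 2.3 kcal/mol. Then, going from the gas phase to a conductor-like polarizable continuum model of acetonitrile at B3LYP-D3(BJ)/def2-SVP, in electronic energy, raises the barrier, counted from the reactant at its lowest located minimum, by 3.3 kcal/mol. Finally, going from the gas phase to the SMD (solvation model based on density) continuum model of acetonitrile at B3LYP-D3(BJ)/def2-SVP, in electronic energy, raises the barrier, counted from the reactant at its lowest located minimum, by 4.4 kcal/mol.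

Where does the step lead? The path has a reaction energy of -25.2 kcal/mol at B3LYP-D3(BJ)/def2-SVP in the gas phase, in electronic energy, between the minima at the two ends of the path. The step has a reaction energy of -25.4 kcal/mol at ωB97M-V/def2-TZVP//B3LYP-D3(BJ)/def2-SVP in the gas phase, in electronic energy, between the minima at the two ends of the path.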